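`CC(C)[C:6]1=[CH:3][CH2:7][N:4]=[N:8][C@@H:2]1C`

An isopropyl group stands on C6 and a methyl group on C2 in the reactant of `CC(C)[C:6]1=[CH:3][CH2:7][N:4]=[N:8][C@@H:2]1C>>CC(C)/[C:6]([CH:3]=[CH2:7])=[CH:2]\C.[N:4]#[N:8]`. These two substituted carbons are neighbours in a six-membered ring. Going round the ring from C2, the atoms are C6, C3, C7, N4 and N8, and N8 is bonded back to C2. The ring has two double bonds as drawn, C3-C6 between two carbons and N8-N4 between two nitrogens. C6 bears the isopropyl group and no hydrogen, C3 bears one hydrogen, and C7 bears two. C2 bears one hydrogen and the methyl group, which makes it a stereocentre. Each nitrogen has one bond to carbon: N4 to C7 and N8 to C2. Both of these carbons are saturated, and each stands next to one end of the carbon-carbon double bond, C7 beside C3 and C2 beside C6.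

The right-hand side of the arrow shows what must change. Dinitrogen contains N4 and N8 and no carbon, so C7-N4 breaks and C2-N8 breaks. These are the two bonds that break, and one molecule becomes two. N8-N4 rises to a triple bond. Every remaining change lies between atoms that are already bonded in the reactant. C7-C3 rises to a double bond, C6-C2 rises to a double bond, and C3-C6 drops to a single bond. The four carbons C7, C3, C6 and C2 thus end up as an open-chain diene. C7 is its unsubstituted methylene end, and C2, with its methyl group, is the other end. The isopropyl group stays on C6. C2 is no longer a stereocentre in the diene, where it bears one hydrogen, the methyl group and a double bond to C6. How high is the barrier to this loss of dinitrogen?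

Energies are electronic, at B3LYP-D3(BJ)/def2-SVP; the barrier is counted from the minimum at the reactant end of the path; each number in a solvent rests on single points at the gas-phase geometries and is set against the gas phase; 0.5 kcal/mol or less counts as about the same. The calculation finds a barrier of 8.7 kcal/mol in the gas phase. In the conductor-like model acetonitrile raises the barrier by 1.8 kcal/mol and toluene raises it by 1.0 kcal/mol. In SMD acetonitrile raises the barrier by 2.3 kcal/mol and toluene raises it by 1.2 kcal/mol. The conductor-like model and SMD lie within 0.5 kcal/mol of each other in the barrier, for each solvent. Charges are IAO charges. The labelled atoms are the ring carbons C2, C3, C6 and C7 and the ring nitrogens N4 and N8, where C7-N4 and C2-N8 break, C7-C3 and C6-C2 rise to a double bond, N8-N4 rises to a triple bond and C3-C6 drops to a single bond. The labelled atoms bear about as much charge, whatever its sign, at the transition state as at the reactant end of the path: within 0.10 e. Of every 100 of the 8,461 steps computed alike whose labelled atoms bear about as much charge, signs aside, at the transition state, within 0.10 e, acetonitrile in the conductor-like model lowers the barrier in 54, leaves it about the same in 33 and raises it in 13: this step is one of the 13 with the higher barrier; in SMD acetonitrile raises this step's barrier.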